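Start with what sits on the ring of `[O:9]=[C:6]1[CH:4]=[C:3](C2CCCC2)[O:7][C:1]1=[O:5]`. The ring has five atoms: C3, C4, C6, C1 and O7. C3 carries the cyclopentyl group and C4 carries a hydrogen. Two carbonyl groups stand side by side, C6 with O9 and C1 with O5, and O7 links C1 back to C3. The step as drawn is `C1CCC([C:3]2=[CH:4][C:6](=[O:9])[C:1](=[O:5])[O:7]2)C1>>C1CCC([C:3]([CH:4]=[C:6]=[O:9])=[O:7])C1.[C-:1]#[O+:5]`.

As drawn, from left to right, this step is a loss of carbon monoxide from a furan-2,3-dione to an alpha-oxoketene.

Two bonds to C1 break, O7-C1 and C1-C6, and C1 leaves with O5 as carbon monoxide. In the drawing, O7-C3 rises to a double bond, C4-C3 drops to a single bond, C6-C4 rises to a double bond and C1-O5 rises to a triple bond.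

The forecaster reasoned that O7-C1 would be the stronger of the two breaking bonds because the ring oxygen would donate its lone pair into the C1 carbonyl. It thought C1-C6 the weak link, a bond between two carbonyl carbons. C1-C6 was therefore expected to stretch first, and O7-C1 was expected to release only once the carbon-carbon bond was largely broken. The forecaster pictured the electrons of the C3-C4 double bond sliding toward C6, and it expected the ring oxygen to pull its lone pair into C3. The path was expected to pass one saddle point in two recognizable stages. The forecaster judged the loss of a stable small molecule to be roughly thermoneutral to modestly uphill, and it expected a transition state at a central position. The forecaster assumed that heating would be needed for this loss of carbon monoxide, and it inferred a barrier to match.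

What follows is electronic energy at B3LYP-D3(BJ)/def2-SVP in the gas phase wherever nothing else is named, with each barrier counted from the minimum at the reactant end of the path. Bond orders are Wiberg bond orders in the IAO basis and charges are IAO charges.

Where does the transition state lie? The transition state lies at 48% of the stretch of the path in which the bonds change. The blind forecast that the transition state would be central does not hold: judged by how far the bond changes have come at the transition state, 66% on average (under 40% early, over 60% late), the transition state is late; the per cent of the stretch says where it lies on the way, which is another measure.

The two bonds to watch are O7-C1 and C1-C6: 51% into the stretch of the path in which the bonds change, the electronic energy at B3LYP-D3(BJ)/def2-SVP in the gas phase stands at 27.6 kcal/mol above the minimum at the reactant end of the path; O7-C1 is 2.09 Å long (bond order 0.24), C1-C6 is 2.10 Å long (0.33).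

Which of the two moves first? The blind forecast that C1-C6 would change before O7-C1 along the path does not hold: along the path C1-C6 lags behind O7-C1. In numbers, O7-C1 is half changed at 26% of the stretch of the path in which the bonds change, and C1-C6 is half changed at 43% of that stretch. O7-C1 is further along than C1-C6 at the transition state. On the profile as a whole, the blind forecast that the path would run in two stages does not hold: the path runs in one stage.

How high is the climb? The calculation gives a barrier in electronic energy above the minimum at the reactant end of the path at ωB97M-V/def2-TZVP//B3LYP-D3(BJ)/def2-SVP in the gas phase that comes to 28.2 kcal/mol. Beside it stands a barrier in electronic energy above the minimum at the reactant end of the path at B3LYP-D3(BJ)/def2-SVP in the gas phase that comes to 27.7 kcal/mol. The blind forecast of 33.0 kcal/mol for the barrier in electronic energy above the minimum at the reactant end of the path at B3LYP-D3(BJ)/def2-SVP in the gas phase lies 5.3 kcal/mol over the calculated value.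

Now O7-C1 and C1-C6 once again: 98% into the stretch of the path in which the bonds change, the electronic energy at B3LYP-D3(BJ)/def2-SVP in the gas phase stands at 22.3 kcal/mol above the minimum at the reactant end of the path; O7-C1 is 2.47 Å long (bond order 0.07), C1-C6 is 2.70 Å long (0.05).

At 98% of that stretch the path is not yet at its end: the energy there lies 3.8 kcal/mol above the minimum at the product end of the path. Last comes a reaction energy in electronic energy between the minima at the two ends of the path at B3LYP-D3(BJ)/def2-SVP in the gas phase that comes to 18.5 kcal/mol.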